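Notes to self on the ylide plus bromoalkyne fork. Start from what is drawn. The three-atom partner is `C/[CH:4]=[O+:6]\[CH2-:5]`: O6 sits in the middle with the formal positive charge, C4 on one side carries a methyl group and one hydrogen, and C5 on the other side is a bare methylene end with the formal negative charge. The two-atom partner is `C[C:3]#[C:8]Br`: C3 carries a methyl group, C8 carries the bromine, and the two are joined by a triple bond as drawn.

Both ends of each partner are different, so there are two ways to put them against each other. On the path named methyl-bearing carbon at unsubstituted carbon, the new bonds are C4-C8 and C5-C3, and the product is `C[C:3]1=[C:8](Br)[C@@H:4](C)[O:6][CH2:5]1`. On the path named methyl-bearing carbon at substituted carbon, the new bonds are C4-C3 and C5-C8, and the product is `CC1=C(Br)CO[C@@H]1C`. Each product is a five-membered ring with one oxygen and one double bond as drawn. The whole of one path, for reference: `C/[CH:4]=[O+:6]\[CH2-:5].C[C:3]#[C:8]Br>>C[C@H:4]1[O:6][CH2:5][C:3](C)=[C:8]1Br`.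

What would one say from the structures alone? The forecaster reasoned that the methyl group on C4 would push the filled frontier orbital of the ylide toward C5. It thought that the methylene end should therefore be the nucleophilic terminus, and that C4 should be the electrophilic one. On the alkyne, the forecaster argued that the bromine lone pair should outweigh the methyl group as a donor, and mistakenly inferred that the empty orbital would sit mainly on C3; such a donor would push the filled orbital toward C3 and the empty one toward C8. In the forecaster's picture, pairing the largest lobes would then put C5 on C3 and C4 on C8. The forecaster thought that placing the methyl-bearing C4 next to the bromine-bearing C8 would count against this pairing, but that the orbital match should weigh more. The forecaster expected that the path forming C4-C8 and C5-C3 would have the lower barrier.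

Conventions before any energy: the level is ωB97M-V/def2-TZVP//B3LYP-D3(BJ)/def2-SVP in the gas phase and the energies are given in electronic energy, unless something else is named; a barrier is counted from the separated molecules. On the barriers, the blind forecast that the methyl-bearing carbon at unsubstituted carbon path would have the lower barrier does not hold: the barrier in electronic energy above the separated molecules at ωB97M-V/def2-TZVP//B3LYP-D3(BJ)/def2-SVP in the gas phase on the methyl-bearing carbon at unsubstituted carbon path, -0.7 kcal/mol, and that on the methyl-bearing carbon at substituted carbon path, -0.6 kcal/mol, are about the same.

Now each saddle point in turn. The optimised structure of one path shows 2.63 Å for C4-C8 and 2.75 Å for C5-C3 at the transition state of the methyl-bearing carbon at unsubstituted carbon path. For the other pairing the calculation finds 2.73 Å for C4-C3 and 2.65 Å for C5-C8 at the transition state of the methyl-bearing carbon at substituted carbon path. To talk about progress I need a definition: by bond order is meant the Wiberg bond order in the IAO basis, at B3LYP-D3(BJ)/def2-SVP. With that in hand, at the transition state of the methyl-bearing carbon at unsubstituted carbon path, C4-C8 and C5-C3 are about equally far along. Likewise, at the transition state of the methyl-bearing carbon at substituted carbon path, C5-C8 and C4-C3 are about equally far along. As for where the saddle points lie, the transition state is early in both paths. Side by side, the two paths are about the same in the mean share of their change in bond order that the two forming bonds have made and the synchronicity, all at the transition state.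

What about the product side? In the calculation, the reaction energy in electronic energy between the separate, relaxed molecules of the two sides at ωB97M-V/def2-TZVP//B3LYP-D3(BJ)/def2-SVP in the gas phase on the methyl-bearing carbon at unsubstituted carbon path, -118.1 kcal/mol, and that on the methyl-bearing carbon at substituted carbon path, -117.9 kcal/mol, are about the same.

A check at the level of the geometries themselves: the barrier in electronic energy above the separated molecules at B3LYP-D3(BJ)/def2-SVP in the gas phase on the methyl-bearing carbon at unsubstituted carbon path, -1.8 kcal/mol, and that on the methyl-bearing carbon at substituted carbon path, -1.8 kcal/mol, are about the same.

Back to the fork with the gap written out: the barrier in electronic energy above the separated molecules at ωB97M-V/def2-TZVP//B3LYP-D3(BJ)/def2-SVP in the gas phase of the methyl-bearing carbon at substituted carbon path and that of the methyl-bearing carbon at unsubstituted carbon path lie 0.1 kcal/mol apart, which counts as about the same. The bottom line for my notes is that the methyl-bearing carbon at unsubstituted carbon path and the methyl-bearing carbon at substituted carbon path lie too close to name a winner.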